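`C[N+:1](C)([CH2:2][CH3:4])[CH-:3][c:6]1cccnc1`

The positively charged nitrogen N1 carries two methyl groups, an ethyl group and the negatively charged carbon C3 in the reaction as drawn: `C[N+:1](C)([CH2:2][CH3:4])[CH-:3][c:6]1cccnc1>>[CH2:4]=[CH2:2].C[N:1](C)[CH2:3][c:6]1cccnc1`. The step drawn here, read from left to right, is an alpha',beta elimination of a free ammonium ylide over five centres, the ylide carbon taking the beta hydrogen, giving an alkene and a tertiary amine.

The left side is one molecule, with its two formal charges on neighbouring atoms, plus on N1 and minus on C3. C3 bears one hydrogen and is bonded to C6, a carbon of a pyridine ring, and one ring carbon lies between C6 and the ring nitrogen. In the ethyl group, C2 is the methylene carbon bonded to N1, and C4 is the methyl carbon, which holds H4 and two further hydrogens. The right side is two separate neutral molecules. One is ethene, made of C2 and C4. The other is the tertiary amine, in which N1 bears two methyl groups and a pyridylmethyl group, with C3 now a methylene carbon holding the former H4. H4-C3 forms, while H4-C4 and C2-N1 break. C4-C2 rises to a double bond.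

A reaction energy is the difference between the separate, relaxed molecules of the two sides; one set of geometries, optimised at B3LYP-D3(BJ)/def2-SVP, serves both levels; electronic energies in the gas phase are used throughout. At B3LYP/def2-SVP this step's reaction energy is -33.3 kcal/mol; at B3LYP-D3(BJ)/def2-SVP it is -25.5 kcal/mol: a shift of +7.8 kcal/mol. Within the class, over 34 counted steps, the same change of level shifts the reaction energy by +7.7 kcal/mol in the median, by +6.8 kcal/mol to +7.9 kcal/mol in eight of ten; among those counted, this step lies inside that span. For a further step of this class, add 7.7 kcal/mol to the value at B3LYP/def2-SVP, and the result estimates that step's reaction energy at B3LYP-D3(BJ)/def2-SVP, with a margin of 0.9 kcal/mol, that span's farthest reach from its median; the margin is on the shift between the two levels alone, not on how accurate either level is. On this step: -33.3 kcal/mol plus 7.7 kcal/mol gives -25.6 kcal/mol, against -25.5 kcal/mol at B3LYP-D3(BJ)/def2-SVP, a gap of 0.1 kcal/mol, inside the margin.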